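`CC(N)[CH:6]1C[CH2:7]1.[OH2:1]`

Start at the groups: the ring carbon C6 carries one hydrogen and a side carbon bearing an amino group and a methyl group, its ring neighbour C7 is a plain methylene, and the partner is a single water molecule, `CC(N)[CH:6]1C[CH2:7]1.[OH2:1]>>CC(N)[CH2:6]C[CH2:7][OH:1]`. Sorted by what happens to the bonds, this step stands with steps that start from two molecules, from a public data set, recomputed at one level, in which likewise a carbon-hydrogen bond forms, a carbon-oxygen bond forms, a carbon-carbon bond breaks and a hydrogen-oxygen bond breaks. Membership goes by the changing bonds and by which of them share an atom, not by what else the molecules bear; the largest member has 10 non-hydrogen atoms.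

The carbon partner, `CC(N)[CH:6]1C[CH2:7]1`, is a primary amine attached to a three-membered carbon ring. C6 and C7 are bonded directly to each other in that ring, and the third ring carbon, an unlabelled methylene, links them on the other side. The second molecule, `[OH2:1]`, supplies O1 and H1, and O1 bears H1 and one further hydrogen. Four bonds change in this one step. C7-C6 breaks, and that opens the ring. O1-H1 breaks as well. C6-H1 forms, which places H1 on the ring carbon with the side chain. C7-O1 forms, which places the oxygen on the methylene end. At the saddle point, C6, C7, O1 and H1 make up a ring of four atoms. The product, `CC(N)[CH2:6]C[CH2:7][OH:1]`, is an open chain with two new bonds: C7 is now a chain-end methylene bearing a hydroxyl group, and C6 is a methylene whose new hydrogen is H1, next to the carbon with the amino group.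

Both barriers count from the separated molecules, at B3LYP-D3(BJ)/def2-SVP, with geometries and harmonic frequencies of that level, as ideal gases at 298.15 K and 1 atm each; in this class two molecules meet at the saddle point. A free energy of activation holds more than the electronic barrier: the changes in zero-point energy and thermal enthalpy, and the entropy change times minus the temperature. This step has an electronic barrier of 74.8 kcal/mol; in free energy it stands at 81.0 kcal/mol: a correction of +6.2 kcal/mol. By itself the entropy term is +9.6 kcal/mol: two molecules that moved freely are one unit at the saddle point, and that motion is now vibration. 66 of this class's steps give a median correction of +7.8 kcal/mol; their middle four fifths span +6.5 kcal/mol to +9.8 kcal/mol; the step told here lies under that range. To estimate a further step of this class, add 7.8 kcal/mol to its electronic barrier and expect to be within 2.0 kcal/mol, as for at least four in five counted steps. The rule's answer for this step is 82.6 kcal/mol, the calculated barrier 81.0 kcal/mol; they part by 1.6 kcal/mol: inside the margin; the margin is the greater distance from the median to an end of the range, so a step past the end nearer the median may still fall inside it. With the geometries unchanged, a better level, ωB97M-V/def2-TZVP, gives this step an electronic barrier of 82.4 kcal/mol.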